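`CC[C@:9]1(C)[CH2:2][C:8](=O)[CH2:4]1`

Two bonds have to break, C2-C9 and C4-C8, and no atom from outside takes part. On the way C2-C8 rises to a double bond, and C9-C4 rises to a double bond. The step as drawn is `CC[C@:9]1(C)[CH2:2][C:8](=O)[CH2:4]1>>CC[C:9](C)=[CH2:4].O=[C:8]=[CH2:2]`. As drawn, from left to right, this step is a [2+2] cycloreversion of a cyclobutanone to a ketene and an alkene.

The starting material, `CC[C:9]1(C)[CH2:2][C:8](=O)[CH2:4]1`, is a ring of four carbons. Read round it from the carbonyl group: C8 carries the oxygen, and C2 and C4 are the two methylene carbons bonded to it. C9 is the fourth ring atom, bonded to both C2 and C4, with a methyl and an ethyl group on it. Cutting the ring along C2-C9 and C4-C8 leaves two fragments: C8 stays with C2 and the oxygen, and C9 stays with C4. The fragment with the oxygen is the ketene `[CH2:2]=[C:8]=O`, and the fragment with the methyl and ethyl groups on C9 is the alkene `[CH2:4]=[C:9](C)CC`. The two bonds are not alike: C2-C9 runs from a methylene carbon to the carbon with the two alkyl groups, and C4-C8 runs from a methylene carbon to the carbonyl carbon. What the structures leave open is how the path treats the two.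

Here the level is B3LYP-D3(BJ)/def2-SVP in the gas phase, energies are told in electronic energy and a barrier is measured from the minimum at the reactant end of the path, save where something else is named. The charges are IAO charges and the bond orders are of Wiberg's kind, in the IAO basis.

The atoms to look at on the climb are C2 and C9, with C4 and C8 beside them. 26% of the way along the stretch of the path in which the bonds change, the electronic energy at B3LYP-D3(BJ)/def2-SVP in the gas phase lies 35.6 kcal/mol above the minimum at the reactant end of the path; C2-C9 measures 2.17 Å (bond order 0.66), C4-C8 measures 1.54 Å (0.91).

Do C2-C9 and C4-C8 change together or one after the other? Along the path C4-C8 lags behind C2-C9. C2-C9 is half changed at 41% of the stretch of the path in which the bonds change, and C4-C8 is half changed at 69% of that stretch. Along the path the bonds change in one stage.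

Where does the transition state lie? The transition state is reached at 57% of the stretch of the path in which the bonds change. The bonds to read there are C2-C9 and C4-C8 once more. 57% of the way along the stretch of the path in which the bonds change, the electronic energy at B3LYP-D3(BJ)/def2-SVP in the gas phase lies 44.1 kcal/mol above the minimum at the reactant end of the path; C2-C9 measures 2.64 Å (bond order 0.28), C4-C8 measures 1.67 Å (0.71). The point at 57% of that stretch is not the path's end: its energy stands 22.9 kcal/mol above the minimum at the product end of the path. The calculation gives a reaction energy of 21.2 kcal/mol at B3LYP-D3(BJ)/def2-SVP in the gas phase, in electronic energy, between the minima at the two ends of the path.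

How high is the barrier for cutting this ring? In the calculation the step carries a barrier of 44.1 kcal/mol at B3LYP-D3(BJ)/def2-SVP in the gas phase, in electronic energy, above the minimum at the reactant end of the path, and beside it stands a barrier of 50.3 kcal/mol at ωB97M-V/def2-TZVP//B3LYP-D3(BJ)/def2-SVP in the gas phase, in electronic energy, above the minimum at the reactant end of the path.

Is the transition state early or late? Early or late is judged here by the bond orders: on average the two breaking bonds have come 49% of their way at the transition state (early under 40%, late over 60%), which makes it central; the place on the way, in per cent of the stretch, is a second measure. Which of the two breaking bonds has come further at that point? At the transition state, C4-C8 is less advanced than C2-C9.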